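What does the barrier of this step come to in two kinds of calculation, and what do I allow for on a next step of its class?

Let us begin with what is drawn around the reacting atoms: `C[C:2](=[O:1])[CH:8]=[C:10]=[O:6].Fc1cc(F)cc([CH:3]=[O:4])c1>>C[C:2]1=[CH:8][C:10](=[O:6])[O:4][C@@H:3](c2cc(F)cc(F)c2)[O:1]1`. As drawn, from left to right, this step is a [4+2] cycloaddition of an alpha-oxoketene with a carbonyl compound to a 1,3-dioxin-4-one.

In the alpha-oxoketene, C2 is a ketone carbon: it carries a methyl group, a double bond to O1 and a single bond to C8. C8 bears one hydrogen and a double bond to C10, and C10 in turn holds a double bond to O6. The atoms O1, C2, C8 and C10 thus make a chain of four. In the aldehyde, C3 carries one hydrogen, a double bond to O4 and a phenyl ring. That ring bears two fluorine atoms, each meta to the ring carbon attached to C3. No atom carries a formal charge in any of the three structures.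

Two bonds form in this step. O1-C3 joins the ketone oxygen of one molecule to the aldehyde carbon of the other, and C10-O4 joins the ketene carbon to the aldehyde oxygen. O1-C2 drops to a single bond, C8-C10 drops to a single bond, and C3-O4 drops to a single bond. C2-C8 rises to a double bond. C10 is drawn with a double bond to O6 on both sides of the arrow. No bond to hydrogen or fluorine changes.

New in the product is a six-membered ring of O1, C2, C8, C10, O4 and C3. C3 now bears two ring oxygens, its hydrogen and the difluorophenyl ring, and it is drawn as a stereocentre of one configuration.

The geometries come from B3LYP-D3(BJ)/def2-SVP; the barriers, electronic energies in the gas phase, count from the complex of the two partners. At B3LYP-D3(BJ)/def2-SVP the saddle point lies 1.7 kcal/mol below the separated molecules and above the complex to which they first bind, 8.7 kcal/mol below them: the barriers here count from that complex. The depth of the complex is no sharp number here: in a double-zeta basis close partners borrow each other's basis functions, and that lowers both the complex and the transition state by a few kcal/mol against the separated molecules. At B3LYP-D3(BJ)/def2-SVP this step's barrier is 7.0 kcal/mol, at B3LYP-D3(BJ)/def2-TZVP 8.6 kcal/mol: a move by +1.6 kcal/mol. Among the 248 steps of its class computed alike the median move is +1.7 kcal/mol; between +0.8 kcal/mol and +2.4 kcal/mol lie eight of ten: this step lies inside that span. The barrier at B3LYP-D3(BJ)/def2-SVP with the class's median added came within 0.9 kcal/mol of the barrier at B3LYP-D3(BJ)/def2-TZVP in eight of ten or more of these steps: allow for as much on a next step of the class. For this step too the sum came within the allowance: 8.7 kcal/mol, 0.1 kcal/mol from its barrier at B3LYP-D3(BJ)/def2-TZVP; with nothing added the two barriers lie 1.6 kcal/mol apart; this step is itself among the 248 steps counted.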